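`C[C:6](C)=[S+:5][O-:7].FC[C:2]#[CH:8]`

The ring to sketch has five atoms: C6, S5 and O7 from one molecule, C2 and C8 from the other. The step as drawn is `C[C:6](C)=[S+:5][O-:7].FC[C:2]#[CH:8]>>C[C:6]1(C)[S:5][O:7][CH:8]=[C:2]1CF`. As drawn, from left to right, this step is a 1,3-dipolar cycloaddition of a sulfine (a thiocarbonyl oxide) to an alkyne.

On the left, C6 carries two methyl groups and a double bond to S5. S5 bears the formal plus charge, and O7, bonded to S5, bears the formal minus charge. In the second molecule, C2 and C8 share a triple bond; C8 carries its hydrogen and C2 carries the fluoromethyl group. On the right the formal charges are gone, and the atoms run round a closed ring: C6 to S5, S5 to O7, O7 to C8, C8 to C2, and C2 back to C6. C6 still holds both methyl groups, and the fluoromethyl group stays on C2. Two bonds form, C6-C2 and O7-C8. C6-S5 drops to a single bond. C2-C8 is drawn triple on the left and double on the right. S5-O7 is drawn single on both sides. What I want from the calculation is the height of the climb and the place of the transition state on the way.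

The setting, unless another is named: electronic energy, B3LYP-D3(BJ)/def2-SVP, the gas phase, with a barrier measured from the complex of the two partners. Bond orders are Wiberg bond orders in the IAO basis and charges are IAO charges.

Take the two pairs of atoms that get joined, C6 with C2 and O7 with C8, at the start of the stretch. At 2% of the stretch of the path in which the bonds change, the electronic energy at B3LYP-D3(BJ)/def2-SVP in the gas phase is 9.8 kcal/mol above the complex of the two partners, with C6-C2 at 2.74 Å (bond order 0.05), O7-C8 at 2.42 Å (0.08). The path has a single stage.

Where does the transition state lie? 38% of the stretch of the path in which the bonds change lies before the transition state. How far have the two forming bonds got at that point? At the transition state the two forming bonds stand, on average, at 31% of their change in bond order; under 40% counts as early and over 60% as late, so it is early; the per cent of the stretch measures something else, the place on the way. How high is the climb? It comes out as a 19.3 kcal/mol barrier at B3LYP-D3(BJ)/def2-SVP in the gas phase, in electronic energy, above the complex of the two partners, beside a 26.9 kcal/mol barrier at ωB97M-V/def2-TZVP//B3LYP-D3(BJ)/def2-SVP in the gas phase, in electronic energy, above the complex of the two partners.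

What distances separate C6 from C2 and O7 from C8 beyond the transition state? At 49% of the stretch of the path in which the bonds change, the electronic energy at B3LYP-D3(BJ)/def2-SVP in the gas phase is 16.8 kcal/mol above the complex of the two partners, with C6-C2 at 2.22 Å (bond order 0.45), O7-C8 at 1.89 Å (0.54).

The path goes on beyond the point at 49% of that stretch: the energy there is still 70.9 kcal/mol above the minimum at the product end of the path. The calculation gives a -54.1 kcal/mol reaction energy at B3LYP-D3(BJ)/def2-SVP in the gas phase, in electronic energy, between the minima at the two ends of the path. A basis as small as def2-SVP describes oxidised sulfur poorly. This step's reaction energy is better taken from ωB97M-V/def2-TZVP, which on the same geometries gives -44.5 kcal/mol.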